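`O=C/[CH:7]=[CH:4]/COC/[CH:8]=[CH:5]/[CH:3]=[CH2:2]`

Two bonds have to be made, C2-C7 and C8-C4, and no pair of atoms has to lose its bond outright, in the step `O=C/[CH:7]=[CH:4]/COC/[CH:8]=[CH:5]/[CH:3]=[CH2:2]>>O=C[C@@H:7]1[CH2:2][CH:3]=[CH:5][C@@H:8]2COC[C@H:4]21`. The step drawn here, read from left to right, is an intramolecular Diels-Alder reaction. The reactant, `[CH2:2]=[CH:3]/[CH:5]=[CH:8]/COC/[CH:4]=[CH:7]/C=O`, is an open-chain ether with two arms: one arm holds the alkene of C7 and C4, the other the conjugated diene of C8, C5, C3 and C2, with C2 a terminal methylene carbon. The product, `O=C[C@@H:7]1[CH2:2][CH:3]=[CH:5][C@@H:8]2COC[C@@H:4]12`, is bicyclic: a six-membered carbocycle is fused to a five-membered ring that contains the ether oxygen. C2-C3, C5-C8 and C7-C4 are drawn as double bonds in the reactant, and each drops to a single bond in the product, while C3-C5 rises to a double bond. C7 carries the formyl group, and C4 and C8 each carry a methylene of the ether link. As drawn, the formyl group and the methylene on C4 lie on opposite sides of the double bond C7-C4. The product has three stereocentres, at C7, C8 and C4. In the calculation, the ring fusion at C8-C4 is trans at the transition state, and the carbonyl group on C7 is s-trans, its oxygen on the side of its bond to C7 away from the double bond C7-C4. In this class one molecule becomes another; both reaction energies are taken between the reactant and the product, each at its lowest located minimum, the reactant side's energy being taken off the product side's; the level is B3LYP-D3(BJ)/def2-SVP in the gas phase, for geometries and harmonic frequencies too. This step's reaction energy is -27.9 kcal/mol in electronic energy and -24.0 kcal/mol with zero-point energy: a correction of +3.9 kcal/mol. The correction is a change in zero-point energy, the energy that every vibration keeps even at absolute zero: as many molecules leave as entered, and what changes is how stiff the vibrations are. For the 14,077 computed steps of whatever class in which one molecule becomes another, the largest with 26 non-hydrogen atoms, the corrections centre on a median of 0.0 kcal/mol, with four in five between -0.9 kcal/mol and +1.8 kcal/mol; for a step whose class is not counted, that gives: the electronic reaction energy as it stands, margin 1.8 kcal/mol. Among 360 counted steps of this class the median correction is +4.1 kcal/mol; +3.6 kcal/mol to +4.6 kcal/mol holds four in five; this step's own correction lies inside that range. Knowing the class sharpens the estimate: add 4.1 kcal/mol to the electronic reaction energy of a further step to reach the one with zero-point energy, margin 0.5 kcal/mol, that range's farthest reach from its median; neither margin says how accurate a reaction energy is at this level: each measures the spread of the correction. Here the rule by the count of molecules leaves -27.9 kcal/mol as it stands, and the calculation gives -24.0 kcal/mol: a gap of 3.9 kcal/mol, outside that rule's margin of 1.8 kcal/mol. By the class's median, -27.9 kcal/mol plus 4.1 kcal/mol, the estimate for this step is -23.8 kcal/mol: a gap of 0.2 kcal/mol to the computed -24.0 kcal/mol, inside the class's margin of 0.5 kcal/mol; here the class's rule comes nearer.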